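`[CH:3]#[N+:9][CH2-:4].Fc1cc(F)cc(C[C:7]#[CH:8])c1>>Fc1cc(F)cc(C[C:7]2=[CH:8][CH2:4][N:9]=[CH:3]2)c1`

`CC[C:3]#[N+:9][CH2-:4].Fc1cc(F)cc(C[C:7]#[CH:8])c1>>CC[C:3]1=[N:9][CH2:4][CH:8]=[C:7]1Cc1cc(F)cc(F)c1`

The two reactions drawn here belong to one class: read from left to right, each is a 1,3-dipolar cycloaddition of a nitrile ylide to an alkyne.

The alkyne is the same molecule in the hydrogen member and in the ethyl member. It is a terminal alkyne: C8 carries a hydrogen, and C7 is joined through a methylene link to a benzene ring with two fluorine atoms. The ylide has the same three-atom core in both members. C3 is the nitrile carbon, N9 is the nitrogen with the formal positive charge, and C4 is the methylene end with the formal negative charge.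

Two new bonds form, C3-C7 and C4-C8, so both ends of the ylide close onto the two alkyne carbons. As drawn, C7-C8 goes from a triple bond to a double bond. No bond breaks as drawn, and nothing leaves: every atom of both starting molecules ends up in the product.

Each product holds a five-membered ring of four carbons and one nitrogen. In that ring, N9 is doubly bonded to C3, C7 is doubly bonded to C8, and C4 is a methylene between N9 and C8. The fluorinated benzyl arm stays on C7.

One group differs between the members, and it sits on C3, an atom that gains a bond. In the hydrogen member C3 carries a hydrogen atom, and in the ethyl member it carries an ethyl group. That group stays on C3 in the product.

Gaps of 1.0 kcal/mol or less are left uncalled; the numbers compared are barriers at B3LYP-D3(BJ)/def2-SVP in the gas phase; for either member a barrier is the height above the separated molecules; both kinds of energy rest on the geometries computed at B3LYP-D3(BJ)/def2-SVP, and the harmonic frequencies are computed there too; for the free energies every molecule counts as an ideal gas at 1 atm and 298.15 K; two freely moving molecules have become one body at the saddle point, which trades translation and rotation for vibration, and the free energy counts this trade where the electronic energy does not.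

In electronic energy, the hydrogen member has a barrier of 5.5 kcal/mol and the ethyl member one of 2.5 kcal/mol; the gap is 3.0 kcal/mol, and the lower barrier is the ethyl member's.

In free energy one finds a barrier of 18.2 kcal/mol for the hydrogen member and of 15.8 kcal/mol for the ethyl member; the gap is 2.4 kcal/mol, and the lower barrier is the ethyl member's.

The barriers move by +12.7 kcal/mol for the hydrogen member and by +13.3 kcal/mol for the ethyl member between electronic energy and free energy; taken as the ethyl member's barrier less the hydrogen member's, the gap is -3.0 kcal/mol in electronic energy and -2.4 kcal/mol in free energy, a move of 0.6 kcal/mol.

Taking the counted pairs of the class together, 242 pairs of 245 reactions, barriers move by 12.3 kcal/mol in the median, gaps by 0.5 kcal/mol, each taken without its sign; in eight of ten pairs the gap moves by 1.0 kcal/mol at most; of the 167 pairs whose gap is called in electronic energy, the order in free energy is the same in 147, the reverse in 1 and too close to call in 19; this pair is one of those counted.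

Where a further pair of the class comes in, what the gap is in electronic energy serves as the estimate in free energy, and eight of ten stay within 1.0 kcal/mol of that; a single barrier is another matter: its median move, 12.3 kcal/mol, is at least twice the gap's, 0.5 kcal/mol; these numbers leave aside how near the harmonic treatment comes to the truth.

This pair's own move of the gap, 0.6 kcal/mol, lies within the 1.0 kcal/mol that covers eight cases of ten; the pair's order holds: the ethyl member has the lower barrier in electronic energy and in free energy.

How often such an estimate holds was counted on some computed cases of the class; for further cases it may hold less often.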